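A: Start with the drawn ring, `N[c:7]1[cH:6]o[cH:3][cH:4]1`. It is a five-membered ring with one oxygen. C6 and C3 are the two carbons joined to that oxygen, and each carries a hydrogen. C7 bears the amino group and sits between C6 and C4.

B: And the product?

A: `N[C:7]1=[CH:4][C@@H:3]2O[C@@H:6]21`. C6-C3 forms, so the oxygen ends up in a three-membered ring with C6 and C3. That small ring shares an edge with a four-membered ring made of C6, C7, C4 and C3.

B: What happens to the other bonds of the carbon chain?

A: As drawn, C7-C6 drops to a single bond. C7-C4 rises to a double bond. C3-C4 drops to a single bond. The amino group stays on C7 throughout.

B: What would one say from the drawings alone?

A: The forecaster reasoned that the four carbons close at their ends in a four-electron ring closure. It reasoned that the ring forces a sense of rotation that such a thermal closure should not like. The forecaster thought that the reactant gives up the stabilisation of its cyclic conjugated system for two small fused rings. From that costly product it expected a late transition state. The forecaster argued that the barrier should lie above the cost of the product, and that the disfavoured closure should add to it. The forecaster also reasoned that only one bond forms and nothing migrates, so the path should run in a single stage.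

B: Then let us walk the path. Conventions, please.

A: For all that comes now, energies are given in electronic energy at B3LYP-D3(BJ)/def2-SVP in the gas phase, unless something else is named, and a barrier is counted from the minimum at the reactant end of the path. Also, the charges are IAO charges and the bond orders are of Wiberg's kind, in the IAO basis.

B: Where is the top of the path, and how do C6 and C3 stand there?

A: 22% into the stretch of the path in which the bonds change, the electronic energy at B3LYP-D3(BJ)/def2-SVP in the gas phase stands at 95.7 kcal/mol above the minimum at the reactant end of the path; C6-C3 is 1.96 Å long (bond order 0.48).

B: So where on the stretch is the saddle point?

A: In the calculation, the transition state comes at 22% of the stretch of the path in which the bonds change. As to its position, the blind forecast that the transition state would be late does not hold: judged by how far the bond changes have come, the transition state is central.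

B: How high is it, stated as a barrier?

A: The path has a barrier in electronic energy above the minimum at the reactant end of the path at B3LYP-D3(BJ)/def2-SVP in the gas phase that comes to 95.7 kcal/mol. The single-point check on the same geometries yields a barrier in electronic energy above the minimum at the reactant end of the path at ωB97M-V/def2-TZVP//B3LYP-D3(BJ)/def2-SVP in the gas phase that comes to 93.8 kcal/mol.

B: And against what was said beforehand?

A: On the height, the blind forecast of 72.0 kcal/mol for the barrier in electronic energy above the minimum at the reactant end of the path at B3LYP-D3(BJ)/def2-SVP in the gas phase came out 23.7 kcal/mol too low.

B: Now look at the product end. What is the new bond like once the changes are over?

A: 99% into the stretch of the path in which the bonds change, the electronic energy at B3LYP-D3(BJ)/def2-SVP in the gas phase stands at 68.7 kcal/mol above the minimum at the reactant end of the path; C6-C3 is 1.53 Å long (bond order 0.93).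

B: Is there any break in the course of the bond changes between those two places?

A: The blind forecast that the path would run in one stage holds: along the path the bonds change in one stage.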